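Five atoms make up the ring in which the bonds change: three nitrogens of one molecule and two carbons of the other, as the drawn reaction shows: `FC(F)(F)c1cccc([N:7]=[N+:1]=[N-:9])c1.O=[N+]([O-])[CH:6]=[CH2:3]>>O=[N+]([O-])[C@@H:6]1[N:7](c2cccc(C(F)(F)F)c2)[N:1]=[N:9][CH2:3]1`. As drawn, from left to right, this step is a 1,3-dipolar cycloaddition of an azide to an alkene. N7 bears the aryl ring with the trifluoromethyl group, C6 bears the nitro group, and C3 is the methylene end of the alkene. The new bonds are N7-C6 and N9-C3. C6-C3 drops to a single bond. N7-N1 drops to a single bond. How high is the saddle point on the way to this ring, and how far does that height depend on the kind of energy in which it is counted?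

Before any height can be given, the convention needs stating: the level is ωB97M-V/def2-TZVP//B3LYP-D3(BJ)/def2-SVP in the gas phase, the energies are given in electronic energy and a barrier is counted from the separated molecules, unless something else is named. On that footing the calculation finds a 17.4 kcal/mol barrier at ωB97M-V/def2-TZVP//B3LYP-D3(BJ)/def2-SVP in the gas phase, in electronic energy, above the separated molecules. Bare electronic energy leaves out all vibration, and the next kinds of energy bring it in. With zero-point energy the step carries an 18.6 kcal/mol barrier at ωB97M-V/def2-TZVP//B3LYP-D3(BJ)/def2-SVP in the gas phase, in electronic energy with zero-point energy, above the separated molecules. The level of the geometry offers a parallel comparison: the barrier, counted from the separated molecules, rises by 1.2 kcal/mol when electronic energy with zero-point energy takes the place of electronic energy at B3LYP-D3(BJ)/def2-SVP in the gas phase. Enthalpy is the next kind, and here the step carries an 18.0 kcal/mol barrier at ωB97M-V/def2-TZVP//B3LYP-D3(BJ)/def2-SVP in the gas phase, in enthalpy, above the separated molecules. The parallel comparison is this: the barrier, counted from the separated molecules, moves by 0.6 kcal/mol when enthalpy takes the place of electronic energy at B3LYP-D3(BJ)/def2-SVP in the gas phase: the two values count as about the same.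

The next kind of energy is the one that enters the rate constant of transition state theory: the difference between the transition state and its reactants at a given temperature and standard state. The harmonic treatment of the vibrations gives a 30.9 kcal/mol barrier at ωB97M-V/def2-TZVP//B3LYP-D3(BJ)/def2-SVP in the gas phase, in free energy (harmonic, 1 atm), above the separated molecules. The low modes after Grimme give a 32.2 kcal/mol barrier at ωB97M-V/def2-TZVP//B3LYP-D3(BJ)/def2-SVP in the gas phase, in free energy (low modes after Grimme, 1 atm), above the separated molecules. The choice of standard state is the last question. For the harmonic treatment, the step then carries a 29.0 kcal/mol barrier at ωB97M-V/def2-TZVP//B3LYP-D3(BJ)/def2-SVP in the gas phase, in free energy (harmonic, 1 M), above the separated molecules. With the low modes after Grimme, the same change brings a 30.3 kcal/mol barrier at ωB97M-V/def2-TZVP//B3LYP-D3(BJ)/def2-SVP in the gas phase, in free energy (low modes after Grimme, 1 M), above the separated molecules.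

Where does the step lead? The path ends at `O=[N+]([O-])[C@H]1CN=NN1c1cccc(C(F)(F)F)c1`. The step has a reaction energy of -27.3 kcal/mol at ωB97M-V/def2-TZVP//B3LYP-D3(BJ)/def2-SVP in the gas phase, in electronic energy, between the minima at the two ends of the path. The geometry's level has a reaction energy of -22.4 kcal/mol at B3LYP-D3(BJ)/def2-SVP in the gas phase, in electronic energy, between the minima at the two ends of the path.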